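`C/[C:8](C1OCCO1)=[S+:4]\[O-:9].FC(F)(F)[C:3]#[CH:6]>>C[C@@:8]1(C2OCCO2)[S:4][O:9][CH:6]=[C:3]1C(F)(F)F`

`C/[C:8](c1ccc(C#N)cc1)=[S+:4]\[O-:9].FC(F)(F)[C:3]#[CH:6]>>C[C@:8]1(c2ccc(C#N)cc2)[S:4][O:9][CH:6]=[C:3]1C(F)(F)F`

The two reactions shown share their class: either one, taken from left to right as drawn, is a 1,3-dipolar cycloaddition of a sulfine (a thiocarbonyl oxide) to an alkyne.

The 1,3-dioxolan-2-yl member and the 4-cyanophenyl member share the same alkyne, with a trifluoromethyl group on C3 and hydrogen on C6, and each has a sulfine with a methyl group on C8 and O9 on S4. On the left-hand side of each reaction stand these two separate molecules, the sulfine drawn with a positive charge on S4 and a negative charge on O9. On the right-hand side stands one molecule, a five-membered ring running from C8 through S4, O9, C6 and C3 back to C8. Two bonds are new on that side: C8-C3 and O9-C6. C8-S4, double on the left, drops to a single bond, and C3-C6, triple on the left, is a ring double bond on the right. The formal charges on S4 and O9 are gone. The one changed group is the other substituent on C8, and on both sides it sits directly on that atom, whose bonds change. In the 1,3-dioxolan-2-yl member it is a saturated five-membered ring with two oxygens, joined to C8 through the carbon between them. In the 4-cyanophenyl member it is a benzene ring joined to C8 through one ring carbon, with the cyano group on the ring carbon opposite.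

The same structures, those optimised at B3LYP-D3(BJ)/def2-SVP, are used at both levels; a difference of 1.0 kcal/mol or less is too close to call; above that, the lower reaction energy is the more negative or less positive one; one definition serves both members: right-hand side less left-hand side, taken between the separate, relaxed molecules of the two sides; neither the kind of energy nor the medium changes: each number is an electronic reaction energy in the gas phase.

At B3LYP/def2-SVP the 1,3-dioxolan-2-yl member shows a reaction energy of -65.0 kcal/mol, the 4-cyanophenyl member one of -56.2 kcal/mol: the 1,3-dioxolan-2-yl member is lower in reaction energy by 8.8 kcal/mol.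

Taken at B3LYP-D3(BJ)/def2-SVP, the reaction energy is -73.1 kcal/mol in the 1,3-dioxolan-2-yl member's case and -65.1 kcal/mol in the 4-cyanophenyl member's: a difference of 8.0 kcal/mol, and the 1,3-dioxolan-2-yl member lies lower.

Subtracting the 1,3-dioxolan-2-yl member's reaction energy from the 4-cyanophenyl member's gives the energy of a formal exchange: the 4-cyanophenyl member's reaction forwards, the 1,3-dioxolan-2-yl member's backwards.

The step from B3LYP/def2-SVP to B3LYP-D3(BJ)/def2-SVP changes the reaction energy of the 1,3-dioxolan-2-yl member by -8.1 kcal/mol and that of the 4-cyanophenyl member by -8.9 kcal/mol: the difference goes from +8.8 kcal/mol to +8.0 kcal/mol, a change of 0.8 kcal/mol.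

The count for this class covers 566 pairs built from 461 reactions: signs aside, the median is 8.4 kcal/mol for a reaction energy's shift and 0.7 kcal/mol for a difference's change, and 1.3 kcal/mol bounds the change in eight pairs out of ten; a lower member can be named at B3LYP/def2-SVP in 429 pairs: at B3LYP-D3(BJ)/def2-SVP the same member is lower in 390, the other in 1, and the call is too close in 38; that count includes this pair.

Given a further pair from this class, the difference at B3LYP/def2-SVP serves as the estimate at B3LYP-D3(BJ)/def2-SVP, to within 1.3 kcal/mol eight times out of ten; of the 429 ranked pairs the ranking survives in 390; the 0.7 kcal/mol of a difference compares with 8.4 kcal/mol for a reaction energy on its own: at least double; the counts compare one setting with the other and give no verdict on either level.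

This pair's own difference changes by 0.8 kcal/mol between the two settings, within the rule's 1.3 kcal/mol; the 1,3-dioxolan-2-yl member stays the lower member, at B3LYP/def2-SVP and at B3LYP-D3(BJ)/def2-SVP.

How often such an estimate holds was counted on some computed cases of the class; for further cases it may hold less often.

The def2-SVP basis is too small for the bonds of oxidised sulfur. The reaction energies are better taken from ωB97M-V/def2-TZVP, which on the same geometries gives -60.2 kcal/mol for the 1,3-dioxolan-2-yl member and -54.8 kcal/mol for the 4-cyanophenyl member.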